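`C/[N:6]=[C:4](\C(F)(F)F)[O:5][c:7]1ccccc1>>C[N:6]([C:4](C(F)(F)F)=[O:5])[c:7]1ccccc1`

`C/[N:6]=[C:4](\CC#N)[O:5][c:7]1ccccc1>>C[N:6]([C:4](CC#N)=[O:5])[c:7]1ccccc1`

One class holds both reactions shown: taken from left to right as drawn, either one is a Chapman rearrangement.

The single change between the two structures is the group on C4: the trifluoromethyl member carries a trifluoromethyl group there, and the cyanomethyl member carries a cyanomethyl group, a methylene carbon bearing a cyano group. On the left-hand side of each reaction stands an imidate: C4 is doubly bonded to N6, which bears a methyl group, and singly bonded to O5, which bears a phenyl ring through its ring carbon C7. On the right-hand side stands an amide: N6 is bonded to three carbons, those of the methyl group, C4 and C7, and C4 is a carbonyl carbon. In both members the right-hand side has a new bond, C7-N6, and C7-O5 is lost. O5-C4 rises to a double bond, and C4-N6 drops to a single bond. The varied group is bonded directly to C4 on both sides, and so it sits on an atom whose bonds change, next to O5 and N6. C7 stands three bonds from the attached carbon of the group, through O5 on the left-hand side and through N6 on the right-hand side.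

Two reaction energies within 1.0 kcal/mol of each other are too close to call; otherwise the more negative one is named as the lower; only the medium changes; the reaction energies stay electronic and at B3LYP-D3(BJ)/def2-SVP; either member's reaction energy is a difference between the reactant and the product, each at its lowest located minimum: right-hand side less left-hand side; structures are not part of the comparison: reactants and products are the gas-phase ones in both media.

In the gas phase the reaction energy of the trifluoromethyl member is -21.7 kcal/mol and that of the cyanomethyl member -23.1 kcal/mol: a difference of 1.4 kcal/mol, and the cyanomethyl member lies lower.

In a conductor-like polarizable continuum model of acetonitrile, -24.7 kcal/mol is computed as the reaction energy of the trifluoromethyl member, -23.6 kcal/mol as that of the cyanomethyl member; the two differ by 1.1 kcal/mol, with the trifluoromethyl member the lower.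

Subtracting the trifluoromethyl member's reaction energy from the cyanomethyl member's gives the energy of a formal exchange: the cyanomethyl member's reaction forwards, the trifluoromethyl member's backwards.

Between the gas phase and the conductor-like model of acetonitrile the shifts in reaction energy are -3.0 kcal/mol for the trifluoromethyl member, -0.5 kcal/mol for the cyanomethyl member; with its sign, the difference is -1.4 kcal/mol before and +1.1 kcal/mol after the change, 2.5 kcal/mol apart.

The count for this class covers 178 pairs built from 132 reactions: the median sizes are 1.3 kcal/mol for the shift of a reaction energy and 0.3 kcal/mol for the change of a difference; in eight pairs out of ten the change stays at 0.9 kcal/mol or less; of 67 pairs with a lower member in the gas phase, that member is still the lower in the conductor-like model of acetonitrile in 47, the other one in 1, and the call is too close in 19; that count includes this pair.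

If a further pair from the class is to be judged, take the difference in the conductor-like model of acetonitrile to be its value in the gas phase: within 0.9 kcal/mol of that value eight times out of ten; of the 67 ranked pairs the ranking survives in 47; one reaction energy alone shifts by 1.3 kcal/mol in the median, at least double the 0.3 kcal/mol of a difference; the accuracy of the continuum model is not what these counts test.

In this pair the difference changes by 2.5 kcal/mol, outside the rule's 0.9 kcal/mol; and the lower reaction energy passes from the cyanomethyl member to the trifluoromethyl member between the gas phase and the conductor-like model of acetonitrile.

How often such an estimate holds was counted on some computed cases of the class; for further cases it may hold less often.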